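Let us start from what is drawn. Partner A is `[CH-:4]=[N+:7]=[CH2:3]`, which bears C3, C4 and N7, and partner B is `C[CH:9]1[CH2:1]O1`, which bears C1 and C9. In `C[CH:9]1O[CH2:1]1` a three-membered ring holds an oxygen and two carbons. C9 bears the methyl group, and C1 is a plain methylene. In `[CH-:4]=[N+:7]=[CH2:3]` the central N7 carries a formal positive charge and sits between two carbon ends, the methylene C3 and the formally negative C4. The product `C[CH:9]1O[CH2:1][CH2:3][N:7]=[CH:4]1` is a six-membered ring. To reach it, C9-C4 forms, C1-C3 forms, and C9-C1 breaks, while both carbons keep their bonds to oxygen.

What would one expect from the structures alone? The forecaster reasoned that a bond between two saturated carbons is costly to pry apart, so the barrier should lie above what an ordinary cycloaddition asks. The forecaster thought that the open methylene C1 would be the natural point of contact for C3. It reasoned that C9 could tolerate developing positive character through its methyl group, so that C4 would close onto C9 from a greater distance. The forecaster concluded that C1-C3 should be further along than C9-C4 at the saddle point.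

Now the geometry. The optimised saddle point shows lengths of 2.41 Å for C9-C4 and 2.18 Å for C1-C3 and 1.81 Å for C9-C1 at the transition state. For the contact at the methyl-bearing carbon, the forecast of 2.45 Å for C9-C4 came out 0.04 Å too long, which counts as a hit. The forecast of 2.15 Å for C1-C3 came out 0.03 Å too short, which counts as a hit.

How far has each bond come? A word on conventions: charges are IAO charges and bond orders are Wiberg bond orders in the IAO basis, at B3LYP-D3(BJ)/def2-SVP. In the calculation C9-C4 stands at 29% of its change in bond order at the transition state, and C1-C3 stands at 36% of its change in bond order. For the ring bond, C9-C1 stands at 40% of its change in bond order, and C9-C1 and C1-C3 are about equally far along at the transition state. Regarding the two new bonds against each other, the blind forecast that C1-C3 would be further along than C9-C4 at the transition state has the numbers leaning in its favour: they put C1-C3 ahead, though not by enough on every measure for a firm call. As for where we are between the two ends, this is an early transition state, and along the path the bonds change in one stage.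

What does it cost to get there? For everything that comes now, energies are given in electronic energy at M06-2X/def2-TZVP//B3LYP-D3(BJ)/def2-SVP in the gas phase, unless something else is named, and a barrier is counted from the separated molecules. We can ask what bending each molecule into shape takes, and here the 22.3 kcal/mol of electronic energy to distort partner A, the 39.2 kcal/mol of electronic energy to distort partner B and the electronic interaction energy of -13.1 kcal/mol between them add up to the barrier of 48.4 kcal/mol in electronic energy above the separated molecules at B3LYP-D3(BJ)/def2-SVP in the gas phase. Which partner pays the greater share? Here the electronic distortion energy of partner B at B3LYP-D3(BJ)/def2-SVP in the gas phase, 39.2 kcal/mol, is larger than that of partner A, 22.3 kcal/mol. Across the three methods, the barrier in electronic energy above the separated molecules in the gas phase, always with the saddle point and the minima on both sides as optimised at B3LYP-D3(BJ)/def2-SVP, comes to 48.4 kcal/mol at B3LYP-D3(BJ)/def2-SVP, 52.5 kcal/mol at ωB97M-V/def2-TZVP and 53.3 kcal/mol at M06-2X/def2-TZVP. On the height itself, the blind forecast of 37.0 kcal/mol for the barrier in electronic energy above the separated molecules at M06-2X/def2-TZVP//B3LYP-D3(BJ)/def2-SVP in the gas phase came out 16.3 kcal/mol too low.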